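What number is "the barrier" of the step `C[N+:9](=[CH2:8])[C-:4](C#N)[C:2](C(F)(F)F)=[O:5]>>C[N:9]1[CH2:8][O:5][C:2](C(F)(F)F)=[C:4]1C#N`?

One bond has to be made, C8-O5, and the drawing marks none as broken. N9-C8 drops to a single bond, C2-O5 drops to a single bond, and C4-C2 rises to a double bond. The reactant carries a formal positive charge on N9 and a formal negative charge on C4, with the cyano group on C4, the trifluoromethyl group on C2 and a methyl group on N9. C8 is the methylene end and O5 the carbonyl oxygen on C2. The product carries no formal charges and has a five-membered ring. As drawn, from left to right, this step is a ring closure of an acyl azomethine ylide to a 4-oxazoline.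

Four questions are open. How high does the saddle point stand above the reactant? How far does that height move from one kind of energy to the next? What do other levels of theory and a surrounding solvent do to it? Where does the step end?

One convention comes before any answer: what follows is electronic energy at ωB97M-V/def2-TZVP on geometries from B3LYP-D3(BJ)/def2-SVP in the gas phase wherever nothing else is named, with each barrier counted from the reactant at its lowest located minimum. On that footing the closure has a barrier in electronic energy above the reactant at its lowest located minimum at ωB97M-V/def2-TZVP//B3LYP-D3(BJ)/def2-SVP in the gas phase that comes to 9.0 kcal/mol.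

The ladder of energies starts there. Its next rung is a barrier in electronic energy with zero-point energy above the reactant at its lowest located minimum at ωB97M-V/def2-TZVP//B3LYP-D3(BJ)/def2-SVP in the gas phase that comes to 8.8 kcal/mol. The rung after that is a barrier in enthalpy above the reactant at its lowest located minimum at ωB97M-V/def2-TZVP//B3LYP-D3(BJ)/def2-SVP in the gas phase that comes to 8.4 kcal/mol. Free energy comes next, as a barrier in free energy (harmonic, 1 atm) above the reactant at its lowest located minimum at ωB97M-V/def2-TZVP//B3LYP-D3(BJ)/def2-SVP in the gas phase that comes to 9.1 kcal/mol. Changing the standard state gives a barrier in free energy (harmonic, 1 M) above the reactant at its lowest located minimum at ωB97M-V/def2-TZVP//B3LYP-D3(BJ)/def2-SVP in the gas phase that comes to 9.1 kcal/mol. The treatment of low modes after Grimme places each vibration's entropy between that of a harmonic oscillator and that of a free rotor, closer to the rotor the softer the vibration, and leaves zero-point energy and enthalpy harmonic. With that treatment the calculation has a barrier in free energy (low modes after Grimme, 1 atm) above the reactant at its lowest located minimum at ωB97M-V/def2-TZVP//B3LYP-D3(BJ)/def2-SVP in the gas phase that comes to 9.0 kcal/mol. The other standard state gives a barrier in free energy (low modes after Grimme, 1 M) above the reactant at its lowest located minimum at ωB97M-V/def2-TZVP//B3LYP-D3(BJ)/def2-SVP in the gas phase that comes to 9.0 kcal/mol.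

The geometries now stay fixed while the level of theory changes. The barrier in electronic energy above the reactant at its lowest located minimum in the gas phase, always with the saddle point and the minima on both sides as optimised at B3LYP-D3(BJ)/def2-SVP, comes to 11.0 kcal/mol at B3LYP-D3(BJ)/def2-SVP, 9.7 kcal/mol at B3LYP/6-31G(d), 10.7 kcal/mol at B3LYP-D3(BJ)/def2-TZVP, 11.9 kcal/mol at M06-2X/def2-TZVP and 9.0 kcal/mol at ωB97M-V/def2-TZVP. Taking the levels in turn against the geometry's own, in electronic energy in the gas phase, the change from B3LYP-D3(BJ)/def2-SVP to B3LYP/6-31G(d)//B3LYP-D3(BJ)/def2-SVP lowers the barrier, counted from the reactant at its lowest located minimum, by 1.3 kcal/mol. Next, in electronic energy in the gas phase, the change from B3LYP-D3(BJ)/def2-SVP to B3LYP-D3(BJ)/def2-TZVP//B3LYP-D3(BJ)/def2-SVP moves the barrier, counted from the reactant at its lowest located minimum, by 0.3 kcal/mol, which counts as about the same. Then, in electronic energy in the gas phase, the change from B3LYP-D3(BJ)/def2-SVP to M06-2X/def2-TZVP//B3LYP-D3(BJ)/def2-SVP moves the barrier, counted from the reactant at its lowest located minimum, by 0.9 kcal/mol, which counts as about the same.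

A continuum solvent is the remaining change. For the polar medium of the set, going from the gas phase to a conductor-like polarizable continuum model of acetonitrile at B3LYP-D3(BJ)/def2-SVP, in electronic energy, raises the barrier, counted from the reactant at its lowest located minimum, by 1.6 kcal/mol. For the other solvent, going from the gas phase to a conductor-like polarizable continuum model of toluene at B3LYP-D3(BJ)/def2-SVP, in electronic energy, moves the barrier, counted from the reactant at its lowest located minimum, by 0.8 kcal/mol, which counts as about the same. With a second model of that solvent, going from the gas phase to the SMD (solvation model based on density) continuum model of toluene at B3LYP-D3(BJ)/def2-SVP, in electronic energy, moves the barrier, counted from the reactant at its lowest located minimum, by 0.3 kcal/mol, which counts as about the same.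

That leaves the far end of the path. The step has a -0.8 kcal/mol reaction energy in electronic energy between the minima at the two ends of the path at B3LYP-D3(BJ)/def2-SVP in the gas phase. The closure shows a -6.5 kcal/mol reaction energy in electronic energy between the minima at the two ends of the path at ωB97M-V/def2-TZVP//B3LYP-D3(BJ)/def2-SVP in the gas phase.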